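Two bonds have to be made in `CC(C)/[CH:3]=[S+:4]/[O-:9].C/[CH:2]=[CH:6]\CC#N>>CC(C)[C@H:3]1[S:4][O:9][C@H:6](CC#N)[C@@H:2]1C`: C3-C2 and O9-C6. No bond breaks in the drawing. C3-S4 drops to a single bond, and C2-C6 drops to a single bond. S4-O9 is drawn single on both sides, while S4 and O9 carry formal charges on the left and none on the right.

The step drawn here, read from left to right, is a 1,3-dipolar cycloaddition of a sulfine (a thiocarbonyl oxide) to an alkene. This sulfine has two forms, and this step starts from the one with the larger group on carbon across from the oxygen; its barrier and reaction energy count from that form alone.

What do the structures say about the new ring? Read around the product, it runs C3, S4, O9, C6, C2: five atoms. C3 carries the isopropyl group, C2 a methyl group, and C6 the methylene group that bears the cyano group.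

Where was the path located? The saddle point and the minima on both sides were optimised at B3LYP-D3(BJ)/def2-SVP, in gas phase. At the saddle point the reacting atoms form a ring of five atoms, in the exo arrangement. Every other level enters as a single point on those geometries.

How high is the barrier at the level of the geometries? Unless the sentence names something else, read every energy as electronic energy at B3LYP-D3(BJ)/def2-SVP in the gas phase and every barrier as measured from the separated molecules. The calculation finds a 7.3 kcal/mol barrier at B3LYP-D3(BJ)/def2-SVP in the gas phase, in electronic energy, above the separated molecules.

What does another basis set make of this saddle point? A single point on those geometries yields a 7.9 kcal/mol barrier at B3LYP-D3(BJ)/6-31G(d)//B3LYP-D3(BJ)/def2-SVP in the gas phase, in electronic energy, above the separated molecules.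

And another functional on the original basis set? Here the number is a 7.3 kcal/mol barrier at PBE0-D3(BJ)/def2-SVP//B3LYP-D3(BJ)/def2-SVP in the gas phase, in electronic energy, above the separated molecules.

What if both functional and basis set are changed? This single point comes to an 11.7 kcal/mol barrier at M06-2X/6-311+G(d,p)//B3LYP-D3(BJ)/def2-SVP in the gas phase, in electronic energy, above the separated molecules.

What separates the two ends of the step? The level of the geometries gives a reaction energy of -46.3 kcal/mol at B3LYP-D3(BJ)/def2-SVP in the gas phase, in electronic energy, between the separate, relaxed molecules of the two sides. Next, in the same order, stand a reaction energy of -44.6 kcal/mol at B3LYP-D3(BJ)/6-31G(d)//B3LYP-D3(BJ)/def2-SVP in the gas phase, in electronic energy, between the separate, relaxed molecules of the two sides and a reaction energy of -53.2 kcal/mol at PBE0-D3(BJ)/def2-SVP//B3LYP-D3(BJ)/def2-SVP in the gas phase, in electronic energy, between the separate, relaxed molecules of the two sides. The remaining level brings a reaction energy of -48.9 kcal/mol at M06-2X/6-311+G(d,p)//B3LYP-D3(BJ)/def2-SVP in the gas phase, in electronic energy, between the separate, relaxed molecules of the two sides.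

How far, then, does each barrier lie from that of the geometries' own level? For the change of basis set, from B3LYP-D3(BJ)/def2-SVP to B3LYP-D3(BJ)/6-31G(d)//B3LYP-D3(BJ)/def2-SVP the barrier, counted from the separated molecules, moves by 0.6 kcal/mol: the two values count as about the same; both barriers are in electronic energy in the gas phase. For the change of functional alone, from B3LYP-D3(BJ)/def2-SVP to PBE0-D3(BJ)/def2-SVP//B3LYP-D3(BJ)/def2-SVP the barrier, counted from the separated molecules, moves by 0.0 kcal/mol: the two values count as about the same; both barriers are in electronic energy in the gas phase. For the change of both, from B3LYP-D3(BJ)/def2-SVP to M06-2X/6-311+G(d,p)//B3LYP-D3(BJ)/def2-SVP the barrier, counted from the separated molecules, rises by 4.4 kcal/mol; both barriers are in electronic energy in the gas phase. Outside that comparison, ωB97M-V/def2-TZVP, which benchmarks usually find more accurate, gives this step a barrier of 18.7 kcal/mol and a reaction energy of -37.1 kcal/mol on the same geometries.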